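The bonds that have to be made and broken are read from the labelled reaction `N#Cc1cccc(/[CH:6]=[CH:9]\[O:7][CH2:2][C:5]#[CH:3])c1>>N#Cc1cccc([C@@H:6]([CH:3]=[C:5]=[CH2:2])[CH:9]=[O:7])c1`: C6-C3 forms and O7-C2 breaks. As drawn, from left to right, this step is a propargyl Claisen-type [3,3]-sigmatropic rearrangement to an allene.

The reacting atoms of the reactant, `N#Cc1cccc(/[CH:6]=[CH:9]\[O:7][CH2:2][C:5]#[CH:3])c1`, run in one unbroken chain: C6, C9, O7, C2, C5, C3. C6 and C9 are joined by a double bond. O7 links C9 to the methylene carbon C2, and C2 carries the alkyne whose two carbons are C5 and C3. C3 is the terminal alkyne carbon. The two ends of that chain, C6 and C3, are the atoms that become bonded.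

The product, `N#Cc1cccc([C@@H:6]([CH:3]=[C:5]=[CH2:2])[CH:9]=[O:7])c1`, holds the same atoms in another connection. C6 is now bonded to C3 and remains bonded to C9. C9 is the carbon of an aldehyde group, with O7 as its oxygen. C3, C5 and C2 make up an allene that ends in a methylene group at C2. Four further bonds change in the same step: C9-O7 rises to a double bond, C6-C9 drops to a single bond, C2-C5 rises to a double bond, and the triple bond C5-C3 drops to a double bond.

The one substituent of any size on the reacting atoms stands on C6. C6 carries one hydrogen and a benzene ring, and that ring has a cyano group meta to the ring carbon bonded to C6. C9 carries one hydrogen, C2 carries two hydrogens, C3 carries one hydrogen and C5 carries none. These hydrogens stay on the same carbons on both sides of the reaction. The benzene ring and its cyano group are drawn alike on both sides as well. In the product, C6 is a stereocentre, with its hydrogen, the benzene ring, the aldehyde carbon C9 and the allene carbon C3 around it. At the saddle point the reacting atoms form a ring of six atoms.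

At B3LYP-D3(BJ)/def2-SVP in the gas phase: electronic energies, counted from the minimum at the reactant end of the path; a bond's progress is the share made of its change in Wiberg bond order between the path's two ends. 28.0 kcal/mol up to the saddle point, -18.3 kcal/mol from end to end of the path. The saddle point in numbers: C6-C3 2.35 Å (bond order 0.26) and O7-C2 1.92 Å (bond order 0.43). The 190 steps of its class, computed alike, have a median of 38% for how far the two forming and breaking bonds have come at the saddle point, and eight of ten lie between 35% and 41%; here it is 40% on the mean: this step lies at the upper edge of that span, within a point of its end. Halved at the median of their reaction energies, -24.2 kcal/mol, these steps show a median of 37% at the saddle points of the more downhill half and of 40% in the other half: in this class the bonds have come less far at the saddle points of the more downhill steps; this step is of the less downhill half. Three classes, computed alike and ordered by their median reaction energies, each with that median and, behind it, the median of how far the bonds have come at its saddle points: 84 steps of the kind a gas-phase insertion of a singlet carbene into the O-H bond of a single alcohol molecule: -62.1 kcal/mol, 50%; this step's own class, 190 steps: -24.2 kcal/mol, 38%; 330 steps of the kind a four-electron ring opening of a 1-azetine: -6.0 kcal/mol, 47%. Within 3 points of the median of this step's class: there lie eight of ten or more of its steps, and so much a next step of the class has to allow for; less far the more downhill that next step is.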